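The forecaster thought at once of a cycloaddition in which the ring's two conjugated double bonds would meet the carbonyl group of the smaller molecule. Let us put that on the board and go slowly.

What can we read off the drawings? Partner A is `N#C[C:5]1=[CH:7]CC[CH:2]=[CH:8]1`, which bears C2, C5, C7 and C8, and partner B is `C=C[CH:3]=[O:4]`, which bears C3 and O4. Partner A is a six-membered carbocycle with a cyano group on C5. Partner B is an aldehyde with a vinyl group on C3. In the product, C2-C3 is a new bond and C7-O4 is a new bond, so an oxygen bridge spans the old ring. C8-C5 rises to a double bond. C2-C8 drops to a single bond, C5-C7 drops to a single bond, and C3-O4 drops to a single bond. The vinyl group stays on C3 and the cyano group stays on C5. The whole change, with labels, is `N#C[C:5]1=[CH:7]CC[CH:2]=[CH:8]1.C=C[CH:3]=[O:4]>>C=C[C@@H:3]1[C@@H:2]2CC[C@@H:7]([C:5](C#N)=[CH:8]2)[O:4]1`.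

Now the reasoning from the structures alone. The forecaster reasoned that the cyano group would make the diene poor in electrons, above all at C7. It reasoned that the aldehyde carbon would itself be electrophilic, so that the frontier orbitals of the two molecules should pair badly. The forecaster thought that the locked shape of the diene would help somewhat. It reasoned that the loss of the carbonyl double bond would keep the barrier up all the same. On the geometry, the forecaster argued that C2 should be the richer end of the diene and would find the aldehyde carbon readily. It therefore expected a short carbon-carbon contact at the saddle point. The carbon-oxygen contact was expected to stay long. With one bond along and the other distant, the forecaster judged that the saddle point should sit midway between the two ends of the path.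

We turn to the optimised saddle point. The reacting atoms form a ring of six, and the arrangement is exo. On the carbon-carbon side we find a C2-C3 distance of 2.18 Å at the transition state. The forecast of 2.05 Å for C2-C3 is 0.13 Å shorter than the calculated value and counts as a hit. Across the ring, at the oxygen, stands a C7-O4 distance of 1.90 Å. For this contact, the forecast of 2.45 Å for C7-O4 is 0.55 Å longer than the calculated value. For scale, the finished bridge has a C2-C3 distance of 1.56 Å at the product end of the path and a C7-O4 distance of 1.43 Å.

Lengths of two different kinds of bond are awkward to set side by side, and we go over to bond orders. A word on terms: by bond order is meant the Wiberg bond order in the IAO basis, by charge the IAO charge, at B3LYP-D3(BJ)/def2-SVP. Counted that way, the bond order of C2-C3 at the transition state, 0.38, and that of C7-O4, 0.43, are about the same. As shares of the whole change, C2-C3 stands at 40% of its change in bond order at the transition state, and C7-O4 stands at 45% of its change in bond order. The motion across the saddle point has a single imaginary frequency of 511i cm-1, and of the stretching of the two forming bonds in the imaginary mode, C2-C3 makes up 49%. The calculation also assigns a synchronicity of 0.94 at the transition state, and along the path the bonds change in one stage. How far along is the system as a whole? In the mean, the two forming bonds have made 43% of their change in bond order on average at the transition state. On where the saddle point lies: the blind forecast that the transition state would be central holds: the transition state is central.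

Which way do the electrons go? In the orbital energies, the gap from the HOMO of partner A to the LUMO of partner B at B3LYP-D3(BJ)/def2-SVP, 4.6 eV, is smaller than the gap from the HOMO of partner B to the LUMO of partner A at B3LYP-D3(BJ)/def2-SVP, 5.3 eV. In the charges, partner A has given up 0.17 e of charge at the transition state.

What remains is the height. Our convention for the energies: the level is ωB97M-V/def2-TZVP//B3LYP-D3(BJ)/def2-SVP in the gas phase and the energies are given in electronic energy, unless something else is named; a barrier is counted from the separated molecules. At the geometry's own level we can take the climb apart: the 27.8 kcal/mol of electronic energy to distort partner A, the 11.4 kcal/mol of electronic energy to distort partner B and the electronic interaction energy of -19.2 kcal/mol between them add up to the barrier of 20.0 kcal/mol in electronic energy above the separated molecules at B3LYP-D3(BJ)/def2-SVP in the gas phase. The product side comes with a reaction energy in electronic energy between the separate, relaxed molecules of the two sides at ωB97M-V/def2-TZVP//B3LYP-D3(BJ)/def2-SVP in the gas phase that comes to -18.2 kcal/mol. The refined energy yields a barrier in electronic energy above the separated molecules at ωB97M-V/def2-TZVP//B3LYP-D3(BJ)/def2-SVP in the gas phase that comes to 25.8 kcal/mol. As to the height, the blind forecast of 27.0 kcal/mol for the barrier in electronic energy above the separated molecules at ωB97M-V/def2-TZVP//B3LYP-D3(BJ)/def2-SVP in the gas phase lies 1.2 kcal/mol over the calculated value and counts as a hit.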